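`Cl[C:3]#[N+:2][N-:9]c1ccccc1.COCC[C:7]#[CH:6]>>COCC[c:7]1[n:9](-c2ccccc2)[n:2][c:3](Cl)[cH:6]1`

`c1ccc([N-:9][N+:2]#[CH:3])cc1.COCC[C:7]#[CH:6]>>COCC[c:7]1[n:9](-c2ccccc2)[n:2][cH:3][cH:6]1`

As drawn, from left to right, either reaction is a 1,3-dipolar cycloaddition of a nitrile imine to an alkyne.

The chloro member and the hydrogen member share one alkyne, with a terminal triple bond C6-C7: C6 carries a hydrogen atom, and C7 carries a side chain of two methylene groups that ends in a methoxy group. They also share the chain of three reacting atoms in the nitrile imine, C3, N2 and N9. It is drawn with a triple bond C3-N2, a formal positive charge on N2 and a formal negative charge on N9, and N9 bears a phenyl ring. Two bonds form in each reaction: C3-C6 joins one end of the chain to the alkyne carbon that carries hydrogen, and N9-C7 joins the other end to the alkyne carbon that carries the side chain. The drawing shows no bond that breaks. C3-N2 and C6-C7, triple bonds in the reactants, stand as ring bonds in the products. The one group that is changed sits on C3: a chlorine atom in the chloro member, a hydrogen atom in the hydrogen member. C3 is itself a reacting atom, one end of the new bond C3-C6. Each product is a pyrazole, a ring of five atoms in the order N9, N2, C3, C6, C7. In it, N9 retains the phenyl ring, C7 the side chain, C6 its hydrogen atom and C3 the changed group.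

The kind of energy and the medium stay the same throughout: electronic energy, in the gas phase; each structure is the one optimised at B3LYP-D3(BJ)/def2-SVP, whatever the level of its energy; both members' barriers are counted from the separated molecules; two barriers that lie 1.0 kcal/mol or less apart count as too close to call.

At M06-2X/def2-TZVP the barrier is 6.6 kcal/mol for the chloro member and 10.0 kcal/mol for the hydrogen member: the chloro member has the lower barrier, by 3.4 kcal/mol.

For the chloro member the barrier at ωB97M-V/def2-TZVP is 5.2 kcal/mol, for the hydrogen member it is 8.6 kcal/mol; the gap is 3.4 kcal/mol, and the lower barrier is the chloro member's.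

The chloro member's barrier moves by -1.4 kcal/mol from M06-2X/def2-TZVP to ωB97M-V/def2-TZVP, the hydrogen member's by -1.4 kcal/mol: taken as the hydrogen member's barrier less the chloro member's, the gap is +3.4 kcal/mol before the change and after, the same to the tenth.

Across 97 counted pairs of 120 reactions in this class, the median size of a barrier's move is 1.6 kcal/mol, that of a gap's move 0.2 kcal/mol; 0.6 kcal/mol or less is the move of eight gaps in ten; of the 60 pairs whose gap is called at M06-2X/def2-TZVP, the order at ωB97M-V/def2-TZVP is the same in 56, the reverse in none and too close to call in 4; the count takes in this pair too.

For a further pair of this class, the gap at ωB97M-V/def2-TZVP is usually found within 0.6 kcal/mol of the gap at M06-2X/def2-TZVP; a single barrier is another matter: its median move, 1.6 kcal/mol, is at least twice the gap's, 0.2 kcal/mol; these numbers are on the change of level alone, not on how true either level is.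

The gap of this pair moves by 0.0 kcal/mol, which lies within the 0.6 kcal/mol that covers eight cases of ten; the pair's order holds: the chloro member has the lower barrier at M06-2X/def2-TZVP and at ωB97M-V/def2-TZVP.

How often such an estimate holds was counted on some computed cases of the class; for further cases it may hold less often.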